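In the reaction `Fc1ccccc1[C:5]([CH:4]=[C:7]=[O:2])=[O:1].C[C:3]#[CH:10]>>C[c:3]1[o:1][c:5](-c2ccccc2F)[cH:4][c:7](=[O:2])[cH:10]1`, the reacting carbon C5 of the alpha-oxoketene carries a phenyl ring, and that ring bears a fluorine on the carbon next to its point of attachment. As drawn, from left to right, this step is a [4+2] cycloaddition of an alpha-oxoketene with an alkyne to a 4H-pyran-4-one.

The alpha-oxoketene `Fc1ccccc1[C:5]([CH:4]=[C:7]=[O:2])=[O:1]` contains a chain of five atoms that takes part in the reaction. O1 is double-bonded to C5, C5 is single-bonded to C4, C4 is double-bonded to C7, and C7 is double-bonded to O2. Thus O1 belongs to a ketone carbonyl group and O2 to the ketene unit. C5 bears no hydrogen, C4 bears one hydrogen, and C7 has no substituent beyond C4 and O2. The two ends of the diene-like part of this chain are O1 and C7.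

The alkyne `C[C:3]#[CH:10]` is propyne, with a triple bond between C3 and C10. C3 bears the methyl group and C10 bears a hydrogen, so the two ends of the alkyne differ.

Two bonds form, and each links one molecule to the other. O1-C3 joins the ketone oxygen to the methyl-bearing alkyne carbon, and C7-C10 joins the ketene carbon to the hydrogen-bearing alkyne carbon. No bond breaks, and no atom is lost. Within the alpha-oxoketene, O1-C5 drops to a single bond, C4-C7 drops to a single bond, and C5-C4 rises to a double bond. Within the alkyne, the triple bond C3-C10 becomes a double bond.

The product `C[c:3]1[cH:10][c:7](=[O:2])[cH:4][c:5](-c2ccccc2F)[o:1]1` holds a new six-membered ring with O1 as its ring oxygen, the methyl group on C3, the fluorinated phenyl ring on C5 and O2 as a carbonyl oxygen on C7, while C4 and C10 each keep their hydrogen.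

B3LYP-D3(BJ)/def2-SVP for energies, geometries and harmonic frequencies alike, ideal gases at 298.15 K and 1 atm each; in this class two molecules meet at the saddle point, and barriers count from the separated molecules. From electronic to Gibbs free energy a barrier adds three changes: zero-point energy, thermal enthalpy, and entropy times minus the temperature. A correction of +12.3 kcal/mol leads from 13.1 kcal/mol in electronic energy to 25.4 kcal/mol in free energy. Two molecules become one unit at the saddle point, so free motion turns into vibration: the entropy term alone comes to +12.0 kcal/mol. 239 reactions counted for the class: a median correction of +12.7 kcal/mol, four in five between +11.4 kcal/mol and +13.9 kcal/mol; here it lies inside that range. Adding 12.7 kcal/mol to the electronic barrier of each of these reactions gave the one in free energy to within 1.3 kcal/mol in at least four cases in five: the margin to keep. For this reaction the sum is 25.8 kcal/mol, the computed barrier 25.4 kcal/mol: a gap of 0.4 kcal/mol, inside the margin. B3LYP-D3(BJ)/def2-SVP puts this step's electronic barrier too low: on the same geometries ωB97M-V/def2-TZVP gives 20.6 kcal/mol.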